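`CC[C:8]#[N+:7][O-:2].C1[CH:9]=[CH:4]1`

I start with the ring of five atoms in which the bonds change at the saddle point: O2, N7, C8, C9, C4. Three of them come from `CC[C:8]#[N+:7][O-:2]`, where C8 carries an ethyl group and is triply bonded to N7, and N7 carries O2. N7 has a formal positive charge and O2 a formal negative one. The other two come from `[CH:4]1=[CH:9]C1`, a ring of three carbons whose double bond joins C9 and C4.

Now the bonds. C8-C9 forms. O2-C4 forms. C8-N7 drops to a double bond. C9-C4 drops to a single bond. That gives `CC[C:8]1=[N:7][O:2][C@H:4]2C[C@@H:9]12`, a bicycle in which the old three-membered ring shares the C9-C4 edge with a new five-membered ring. I commit to that map, with labels: `CC[C:8]#[N+:7][O-:2].C1[CH:9]=[CH:4]1>>CC[C:8]1=[N:7][O:2][C@H:4]2C[C@@H:9]12`.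

What is open? How high is the saddle point above the two molecules? How much energy does ring closure release? And how does the barrier differ from one level to the next on the same set of geometries?

I need a convention: energies are given in electronic energy at B3LYP-D3(BJ)/def2-SVP in the gas phase, unless something else is named, and a barrier is counted from the separated molecules. The geometries were optimised there, and every other level is a single point on them. For the climb I find a barrier of 5.8 kcal/mol in electronic energy above the separated molecules at B3LYP-D3(BJ)/def2-SVP in the gas phase. The other side of the step has a reaction energy in electronic energy between the separate, relaxed molecules of the two sides at B3LYP-D3(BJ)/def2-SVP in the gas phase that comes to -68.7 kcal/mol.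

Next I take the same functional with the other basis set. Here, set against B3LYP-D3(BJ)/def2-SVP, B3LYP-D3(BJ)/6-31G(d)//B3LYP-D3(BJ)/def2-SVP moves the barrier, counted from the separated molecules, by 0.9 kcal/mol, which counts as about the same, both in electronic energy in the gas phase.

Then the next name: set against B3LYP-D3(BJ)/def2-SVP, PBE0-D3(BJ)/def2-TZVP//B3LYP-D3(BJ)/def2-SVP raises the barrier, counted from the separated molecules, by 1.9 kcal/mol, both in electronic energy in the gas phase.

I move on: set against B3LYP-D3(BJ)/def2-SVP, M06-2X/6-311+G(d,p)//B3LYP-D3(BJ)/def2-SVP raises the barrier, counted from the separated molecules, by 4.8 kcal/mol, both in electronic energy in the gas phase.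

Two range-separated names remain. For one, set against B3LYP-D3(BJ)/def2-SVP, ωB97X-D/6-311+G(d,p)//B3LYP-D3(BJ)/def2-SVP raises the barrier, counted from the separated molecules, by 4.7 kcal/mol, both in electronic energy in the gas phase. For the other, set against B3LYP-D3(BJ)/def2-SVP, ωB97M-V/def2-TZVP//B3LYP-D3(BJ)/def2-SVP raises the barrier, counted from the separated molecules, by 4.0 kcal/mol, both in electronic energy in the gas phase.

I set all six side by side: the barrier in electronic energy above the separated molecules in the gas phase, always with the saddle point and the minima on both sides as optimised at B3LYP-D3(BJ)/def2-SVP, comes to 5.8 kcal/mol at B3LYP-D3(BJ)/def2-SVP, 4.9 kcal/mol at B3LYP-D3(BJ)/6-31G(d), 10.6 kcal/mol at M06-2X/6-311+G(d,p), 7.6 kcal/mol at PBE0-D3(BJ)/def2-TZVP, 9.8 kcal/mol at ωB97M-V/def2-TZVP and 10.4 kcal/mol at ωB97X-D/6-311+G(d,p).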